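The groups on the reacting atoms can be read from the reaction as drawn, `COC(=O)[N-:3]/[N+:6](C)=[N:5]/C.C[CH:8]=[CH2:7]>>COC(=O)[N:3]1[N:6](C)[N:5](C)[CH2:7][C@@H:8]1C`. As drawn, from left to right, this step is a 1,3-dipolar cycloaddition of an azimine to an alkene. The azimine is a chain of three nitrogen atoms. N3, at one terminus, has the formal negative charge and carries the methoxycarbonyl group. N6, the middle atom, has the formal positive charge and carries a methyl group. A double bond joins N6 to N5, the other terminus, which bears a methyl group of its own. The alkene is propene: C8 carries a methyl group and one hydrogen, and C7 is the methylene end. Two bonds form: N5-C7 joins the methyl-bearing nitrogen terminus to the methylene end, and N3-C8 joins the nitrogen bearing the methoxycarbonyl group to the alkene carbon bearing the methyl group. N5-N6 drops to a single bond, and C7-C8 drops to a single bond. The product is a neutral five-membered ring made up of N3, N6, N5, C7 and C8, with C8 drawn as a stereocentre. A solvent model enters by single points alone, on the geometries optimised in the gas phase; one level serves throughout, B3LYP-D3(BJ)/def2-SVP, and the energies are electronic; as its zero a barrier has the separated molecules. In the gas phase this step's barrier is 4.2 kcal/mol; in a conductor-like polarizable continuum model of acetonitrile it is 9.3 kcal/mol: the change of medium shifts the barrier by +5.1 kcal/mol. In the class as counted, 203 steps, the barrier shifts by a median of +4.1 kcal/mol, in eight of ten steps by +1.7 kcal/mol to +6.3 kcal/mol; this step is one of the counted; it lies within that span. As for a further step of this class, to get the barrier in the conductor-like model of acetonitrile, add 4.1 kcal/mol to the one in the gas phase, the margin being 2.4 kcal/mol, the span's greatest distance from the median; that margin is on the change of medium alone; at 2.4 kcal/mol the margin is over half of the median's 4.1 kcal/mol: the rule says which way the barrier shifts rather than how far. On the present step 4.2 kcal/mol plus 4.1 kcal/mol comes out at 8.3 kcal/mol; the barrier computed in the conductor-like model of acetonitrile is 9.3 kcal/mol, a distance of 1.0 kcal/mol, inside the margin; without the 4.1 kcal/mol of the rule the gap is 5.1 kcal/mol. On the same geometries the more reliable ωB97M-V/def2-TZVP gives this step a gas-phase barrier of 11.2 kcal/mol.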